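`[CH:5]#[N+:1][CH2-:9].O=[N+]([O-])/[CH:2]=[CH:4]/C(F)(F)F`

Two bonds have to be made, C5-C2 and C9-C4, in this reaction: `[CH:5]#[N+:1][CH2-:9].O=[N+]([O-])/[CH:2]=[CH:4]/C(F)(F)F>>O=[N+]([O-])[C@H:2]1[CH:5]=[N:1][CH2:9][C@@H:4]1C(F)(F)F`. As drawn, from left to right, this step is a 1,3-dipolar cycloaddition of a nitrile ylide to an alkene. The left-hand molecule is a three-atom chain of C5, N1 and C9. C5 carries one hydrogen and a triple bond to N1, N1 carries the formal plus charge, and C9 is a methylene end with the formal minus charge. The chain bears no other group. The other molecule is a two-carbon alkene, C2 and C4, with one hydrogen on each carbon. C2 bears the nitro group, and C4 bears the trifluoromethyl group. The double bond is drawn trans, with those two groups on opposite sides. The labels give the pairing of the ends: C5 of the chain meets the nitro-bearing C2, and the methylene end C9 meets the trifluoromethyl-bearing C4. C2-C4 drops to a single bond. No atom leaves and no hydrogen shifts, so every atom of both molecules ends up in the product. The product is a five-membered ring of four carbons and one nitrogen. It holds one carbon-nitrogen double bond, and the formal charges of the chain are gone. C5 now bears its hydrogen and that double bond to N1, C2 and C4 are stereocentres, each drawn with a defined configuration, and C9 is a ring methylene between N1 and C4. Barriers from the complex of the two partners, in electronic energy, in the gas phase, on geometries optimised at B3LYP-D3(BJ)/def2-SVP. A complex of the two molecules lies 9.3 kcal/mol below them at B3LYP-D3(BJ)/def2-SVP, and the saddle point 7.7 kcal/mol below them: counted from the separated molecules the barrier would be negative, so the barriers here count from the complex. One caution: in a basis of this size each partner borrows the other's basis functions once the two are close, which lowers the complex and the transition state by a few kcal/mol against the separated molecules (basis-set superposition). From B3LYP-D3(BJ)/def2-SVP to B3LYP-D3(BJ)/def2-TZVP this step's barrier goes from 1.6 kcal/mol to 1.9 kcal/mol: by +0.3 kcal/mol. Over 193 steps of the class, computed alike, that change has a median of +0.3 kcal/mol; its middle eight tenths run from -0.3 kcal/mol to +0.7 kcal/mol: this step lies inside that span. Between B3LYP-D3(BJ)/def2-SVP and B3LYP-D3(BJ)/def2-TZVP the class's median move is small, +0.3 kcal/mol: on a next step of this class computed alike it is the allowance that counts: 0.6 kcal/mol around the barrier at B3LYP-D3(BJ)/def2-SVP with the median added, as in eight of ten or more of these steps. On this step itself 1.6 kcal/mol with the median added gives 1.9 kcal/mol, 0.0 kcal/mol from the 1.9 kcal/mol at B3LYP-D3(BJ)/def2-TZVP: within that allowance; without the median added the miss is 0.3 kcal/mol; this step is one of the 193 steps counted.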